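A: Take the bonds that have to be made and broken in `COC(=O)c1ccc[n:8][c:2]1[N:4]=[N+:7]=[N-:9]>>COC(=O)c1ccc[n:8]2[c:2]1[n:4][n:7][n:9]2`. N8-N9 has to be made, between the ring nitrogen N8 and the terminal nitrogen N9 of the azide chain. No bond breaks outright. C2-N4, N4-N7 and N7-N9 remain and change in order alone. The step drawn here, read from left to right, is an azide-tetrazole ring closure.

B: Walk me through the connections. What carries what?

A: C2 is a ring carbon bonded to N8 inside the six-membered ring, and it bears the chain through N4. The chain runs N4, N7, N9. N7 carries the positive formal charge and N9 the negative one. The ester group stands on the carbon next to C2, and none of its bonds is among those that change.

B: And on the right-hand side?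

A: N9 is now bonded to N8, so the former chain and the old ring share C2 and N8. The product as drawn has two fused rings, one of six atoms and one of five. Its formal charges are gone, and the ester group is still in its place.

B: Then the open questions. Where on the path does the transition state lie? How high is it? Is there an intermediate on the way, or does the path run through in a single stretch? And how far does N8-N9 get at each point where we stop?

A: We need the terms for that. Barriers are counted from the minimum at the reactant end of the path; unless something else is named they are given in electronic energy, in the gas phase, at B3LYP-D3(BJ)/def2-SVP. The bond orders are of Wiberg's kind, in the IAO basis and the charges are IAO charges.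

B: Start with the place of the saddle point. Where is it?

A: The transition state lies at 45% of the stretch of the path in which the bonds change. Judged by how far the bond changes have come, the transition state is early.

B: What do N8 and N9 look like there, and what does the energy say?

A: 45% into the stretch of the path in which the bonds change, the electronic energy at B3LYP-D3(BJ)/def2-SVP in the gas phase stands at 20.5 kcal/mol above the minimum at the reactant end of the path; N8-N9 is 2.00 Å long (bond order 0.42).

B: Give me the barrier as a number of its own, and at a second level too.

A: The step has a 20.5 kcal/mol barrier in electronic energy above the minimum at the reactant end of the path at B3LYP-D3(BJ)/def2-SVP in the gas phase. Beside it stands a 20.0 kcal/mol barrier in electronic energy above the minimum at the reactant end of the path at ωB97M-V/def2-TZVP//B3LYP-D3(BJ)/def2-SVP in the gas phase.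

B: Is there anything else on the way, a second saddle point or an intermediate?

A: The path runs in one stage.

B: Back to the new bond. At what place on the stretch is N8-N9 halfway through its change?

A: N8-N9 is half changed at 60% of the stretch of the path in which the bonds change.

B: And the last point worth a look? Stay on N8 and N9: how far apart are they there, and what bond order have they reached?

A: 98% into the stretch of the path in which the bonds change, the electronic energy at B3LYP-D3(BJ)/def2-SVP in the gas phase stands at 4.4 kcal/mol above the minimum at the reactant end of the path; N8-N9 is 1.44 Å long (bond order 1.09). The point at 98% of that stretch is not the path's end: its energy stands 3.9 kcal/mol above the minimum at the product end of the path. The step carries a reaction energy in electronic energy between the minima at the two ends of the path at B3LYP-D3(BJ)/def2-SVP in the gas phase that comes to 0.5 kcal/mol. This step's reaction energy is better taken from ωB97M-V/def2-TZVP, which on the same geometries gives -5.5 kcal/mol. In electronic energy the step is therefore downhill, not uphill.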